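Note to self, starting from the drawing: `C/[N+:7]([CH2-:6])=[CH:2]/[C:3](C)=O.CO[C:5](C)=[CH2:1]>>CO[C@@:5]1(C)[C@@H:2]([C:3](C)=O)[N:7](C)[CH2:6][CH2:1]1`. On the left sits a three-atom unit, C2, N7 and C6. C2 carries one hydrogen and, through C3, an acetyl group, and it is double-bonded to N7. N7 holds a methyl group and the formal plus charge. C6 is a bare methylene end with the formal minus charge. The partner is a two-carbon unit: C5 carries a methoxy group and a methyl group, and C1 is a bare methylene end. So the substituents all stand on C2, N7 and C5, and the two methylene ends, C6 and C1, carry only hydrogens.

Following the labels, two bonds form: C2-C5 and C6-C1. C5-C1 and C2-N7 drop to single bonds. C2, C5, C1, C6 and N7 make up a five-membered ring in the product. C5 keeps its methoxy and methyl groups, C2 keeps its acetyl group, and no formal charges remain.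

As drawn, from left to right, this step is a 1,3-dipolar cycloaddition of an azomethine ylide to an alkene.

The saddle point of this step has the endo shape, with the acetyl carbonyl group s-cis to the C2-N7 double bond. It and the minima on both sides were optimised at B3LYP-D3(BJ)/def2-SVP, and every other level here is a single point on those geometries. Open questions for these notes: how high is the barrier at each level, and how far apart do the levels put it? What does each level give for the reaction energy?

Unless something else is named, barriers are counted from the separated molecules and given in electronic energy, in the gas phase, at B3LYP-D3(BJ)/def2-SVP. The level that found the structures has a barrier of 2.7 kcal/mol at B3LYP-D3(BJ)/def2-SVP in the gas phase, in electronic energy, above the separated molecules. The next single point gives two numbers for this saddle point: a barrier of 1.6 kcal/mol at PBE0-D3(BJ)/def2-SVP//B3LYP-D3(BJ)/def2-SVP in the gas phase, in electronic energy, above the separated molecules and a barrier of 10.0 kcal/mol at PBE0-D3(BJ)/def2-SVP//B3LYP-D3(BJ)/def2-SVP in the gas phase, in electronic energy, above the complex of the two partners. The depth of the complex is no sharp number here: in a double-zeta basis close partners borrow each other's basis functions, and that lowers both the complex and the transition state by a few kcal/mol against the separated molecules.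

Now the third level, again a single point on those structures. Here the saddle point stands at a barrier of 4.9 kcal/mol at ωB97X-D/def2-SVP//B3LYP-D3(BJ)/def2-SVP in the gas phase, in electronic energy, above the separated molecules.

What about the two ends of the step, reactant side against product side? The level of the optimisation gives a -45.2 kcal/mol reaction energy at B3LYP-D3(BJ)/def2-SVP in the gas phase, in electronic energy, between the separate, relaxed molecules of the two sides. The two single points have a -54.1 kcal/mol reaction energy at PBE0-D3(BJ)/def2-SVP//B3LYP-D3(BJ)/def2-SVP in the gas phase, in electronic energy, between the separate, relaxed molecules of the two sides and a -55.0 kcal/mol reaction energy at ωB97X-D/def2-SVP//B3LYP-D3(BJ)/def2-SVP in the gas phase, in electronic energy, between the separate, relaxed molecules of the two sides.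

Last come the shifts in the barrier, in the same order of levels. With B3LYP-D3(BJ)/def2-SVP as the reference, PBE0-D3(BJ)/def2-SVP//B3LYP-D3(BJ)/def2-SVP gives a barrier, counted from the separated molecules, that is 1.1 kcal/mol lower, in electronic energy in the gas phase. For the remaining level, with B3LYP-D3(BJ)/def2-SVP as the reference, ωB97X-D/def2-SVP//B3LYP-D3(BJ)/def2-SVP gives a barrier, counted from the separated molecules, that is 2.2 kcal/mol higher, in electronic energy in the gas phase. Endo and exo go by the alkene's methyl group here, and not by its ether group. Outside that comparison, ωB97M-V/def2-TZVP, which benchmarks usually find more accurate, gives this step a barrier of 9.2 kcal/mol above the separated molecules and a reaction energy of -50.2 kcal/mol on the same geometries.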